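In `CC(=O)O/[CH:4]=[CH:1]\[CH:9]=[CH2:5].FC(F)(F)[CH:6]=[O:3]>>CC(=O)O[C@H:4]1[CH:1]=[CH:9][CH2:5][C@@H:6](C(F)(F)F)[O:3]1`, an acetoxy group sits on C4 at one end of the diene, and a trifluoromethyl group sits on C6, the carbonyl carbon of the aldehyde. As drawn, from left to right, this step is a hetero-Diels-Alder reaction of a diene with a heterodienophile.

The diene `CC(=O)O/[CH:4]=[CH:1]\[CH:9]=[CH2:5]` is a chain of four carbons, C4, C1, C9 and C5. Its double bonds are C1-C4 and C5-C9, and the single bond C1-C9 joins them. The double bond at C4 is drawn cis: the acetoxy oxygen and C9 stand on the same side of it. C4 carries one hydrogen beside the acetoxy oxygen. C5, the other end, is a methylene end with two hydrogens. The inner carbons C1 and C9 each carry one hydrogen. The heterodienophile `FC(F)(F)[CH:6]=[O:3]` is trifluoroacetaldehyde: C6 carries the trifluoromethyl group and one hydrogen, and O3 is its carbonyl oxygen.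

Two bonds form: C5-C6 joins the methylene end of the diene to the carbonyl carbon, and C4-O3 joins the acetoxy-bearing end to the carbonyl oxygen. In the same step C1-C9 rises to a double bond, while C5-C9, C1-C4 and C6-O3 each drop to a single bond. At the saddle point the reacting atoms form a ring of six atoms, and the transition state is exo.

The product `CC(=O)O[C@H:4]1[CH:1]=[CH:9][CH2:5][C@@H:6](C(F)(F)F)[O:3]1` holds a new ring closed by the two new bonds, with O3 as its ring oxygen. C4 now bears the acetoxy oxygen and O3, C6 bears the trifluoromethyl group and O3, and C5 is a ring methylene.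

Electronic energies in the gas phase, barriers from the separated molecules; both levels on geometries from B3LYP-D3(BJ)/def2-SVP. The barrier of this step: 18.8 kcal/mol at B3LYP/def2-SVP; 10.0 kcal/mol at B3LYP-D3(BJ)/def2-SVP; the move, -8.8 kcal/mol. The 638 steps of its class computed alike show -7.2 kcal/mol in the median for that change, eight of ten between -8.9 kcal/mol and -6.0 kcal/mol: this step lies inside that span. A next step of this class computed alike: its barrier at B3LYP/def2-SVP plus the class's median, give or take 1.7 kcal/mol, is what to expect at B3LYP-D3(BJ)/def2-SVP: it held in eight of ten or more of these steps. This step's own sum, 11.6 kcal/mol, misses its barrier at B3LYP-D3(BJ)/def2-SVP by 1.6 kcal/mol: within the allowance.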